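`FC(F)(F)/[N:9]=[CH:3]/[C:7]1=[C:2]([CH3:4])CCCC1`

The bond to be made is H4-N9 and the bond to be broken is H4-C4, in the step `FC(F)(F)/[N:9]=[CH:3]/[C:7]1=[C:2]([CH3:4])CCCC1>>FC(F)(F)[NH:9]/[CH:3]=[C:7]1/CCCC[C:2]1=[CH2:4]`. The step drawn here, read from left to right, is a [1,5] sigmatropic shift of hydrogen from a methyl group, cis to the imine carbon and facing the lone pair of nitrogen, to the nitrogen of a 1-azadiene, giving a dienamine. The drawn reactant has a six-membered ring. C4 is a methyl carbon on ring carbon C2, C2 is double-bonded to ring carbon C7, C7 carries the imine carbon C3, and N9 carries the trifluoromethyl group. H4 has to travel from C4 to N9, and the double bonds shift along the chain in the same step: C4-C2 rises to a double bond and C7-C3 rises to a double bond, while C2-C7 drops to a single bond and C3-N9 drops to a single bond.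

Anyone planning around this step has three questions. How high is the saddle point above the reactant? How do reactant and product compare in energy? And how far do those two figures differ from one level of theory to another? The saddle point and the minima on both sides were optimised at B3LYP-D3(BJ)/def2-SVP, and every other level here is a single point on those structures. Here the level is B3LYP-D3(BJ)/def2-SVP in the gas phase, energies are told in electronic energy and a barrier is measured from the reactant at its lowest located minimum, save where something else is named.

On its own structures, the geometry's level gives a 26.8 kcal/mol barrier in electronic energy above the reactant at its lowest located minimum at B3LYP-D3(BJ)/def2-SVP in the gas phase. For the two ends of the step, the calculation has a reaction energy that comes to 2.6 kcal/mol in electronic energy between the reactant and the product, each at its lowest located minimum at B3LYP-D3(BJ)/def2-SVP in the gas phase.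

What comes out at B3LYP/def2-SVP, on the same basis set? The saddle point stands at a 27.3 kcal/mol barrier in electronic energy above the reactant at its lowest located minimum at B3LYP/def2-SVP//B3LYP-D3(BJ)/def2-SVP in the gas phase. The two ends come with a reaction energy that comes to 3.2 kcal/mol in electronic energy between the reactant and the product, each at its lowest located minimum at B3LYP/def2-SVP//B3LYP-D3(BJ)/def2-SVP in the gas phase. From B3LYP-D3(BJ)/def2-SVP to B3LYP/def2-SVP//B3LYP-D3(BJ)/def2-SVP the barrier, counted from the reactant at its lowest located minimum, moves by 0.5 kcal/mol: the two values count as about the same; both barriers are in electronic energy in the gas phase.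

Now for another functional, starting with M06-2X/6-31G(d). The step comes out with a 32.2 kcal/mol barrier in electronic energy above the reactant at its lowest located minimum at M06-2X/6-31G(d)//B3LYP-D3(BJ)/def2-SVP in the gas phase. Its two ends show a reaction energy that comes to 5.0 kcal/mol in electronic energy between the reactant and the product, each at its lowest located minimum at M06-2X/6-31G(d)//B3LYP-D3(BJ)/def2-SVP in the gas phase. From B3LYP-D3(BJ)/def2-SVP to M06-2X/6-31G(d)//B3LYP-D3(BJ)/def2-SVP the barrier, counted from the reactant at its lowest located minimum, rises by 5.4 kcal/mol; both barriers are in electronic energy in the gas phase.

What happens when that functional stays and the basis set changes? The answer is M06-2X/def2-TZVP, which has a 30.2 kcal/mol barrier in electronic energy above the reactant at its lowest located minimum at M06-2X/def2-TZVP//B3LYP-D3(BJ)/def2-SVP in the gas phase. Reactant and product stand apart by a reaction energy that comes to 1.4 kcal/mol in electronic energy between the reactant and the product, each at its lowest located minimum at M06-2X/def2-TZVP//B3LYP-D3(BJ)/def2-SVP in the gas phase. From B3LYP-D3(BJ)/def2-SVP to M06-2X/def2-TZVP//B3LYP-D3(BJ)/def2-SVP the barrier, counted from the reactant at its lowest located minimum, rises by 3.4 kcal/mol; both barriers are in electronic energy in the gas phase.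

One more functional remains, on that same basis set, and the step there carries a 29.7 kcal/mol barrier in electronic energy above the reactant at its lowest located minimum at ωB97X-D/def2-TZVP//B3LYP-D3(BJ)/def2-SVP in the gas phase. The ends of the step come with a reaction energy that comes to 2.1 kcal/mol in electronic energy between the reactant and the product, each at its lowest located minimum at ωB97X-D/def2-TZVP//B3LYP-D3(BJ)/def2-SVP in the gas phase. From B3LYP-D3(BJ)/def2-SVP to ωB97X-D/def2-TZVP//B3LYP-D3(BJ)/def2-SVP the barrier, counted from the reactant at its lowest located minimum, rises by 2.9 kcal/mol; both barriers are in electronic energy in the gas phase.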